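`C[NH:8]/[N:1]=[N:9]\[C:7]#N`

The bonds of this step change in a ring of four atoms at the saddle point, N8, N1, N9 and C7, and the reaction as drawn is `C[NH:8]/[N:1]=[N:9]\[C:7]#N>>C[NH:8][C:7]#N.[N:9]#[N:1]`. The reactant is an open chain: a methyl group on N8, which also carries a hydrogen, then N1 and N9 joined by a double bond, and a cyano group attached to N9 through its carbon, C7. Neither the reactant nor the products as drawn contain a ring. Reading the two sides against each other, N8-C7 forms, N9-C7 breaks and N8-N1 breaks. N1-N9 is drawn as a double bond in the reactant and as a triple bond in the product, where N1 and N9 stand alone as dinitrogen, `N#N`. The other product, `C[NH:8][C:7]#N`, holds the methyl group, the hydrogen and the cyano group on N8. The triple bond from C7 to the unlabelled nitrogen is drawn on both sides.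

The saddle point and the minima on both sides were optimised at B3LYP-D3(BJ)/def2-SVP in the gas phase. Every other level here is a single point on those optimised structures. How high is the barrier at each level? How far apart are the numbers from level to level? What does the reaction energy come to at each?

Unless something else is named, an energy here is an electronic energy at B3LYP-D3(BJ)/def2-SVP in the gas phase, and a barrier is counted from the minimum at the reactant end of the path. The calculation gives a barrier in electronic energy above the minimum at the reactant end of the path at B3LYP-D3(BJ)/def2-SVP in the gas phase that comes to 48.5 kcal/mol. The next level keeps the basis set of the geometry's own level. Its single point yields a barrier in electronic energy above the minimum at the reactant end of the path at B3LYP/def2-SVP//B3LYP-D3(BJ)/def2-SVP in the gas phase that comes to 48.6 kcal/mol. The two remaining levels share one basis set, which differs from that of the geometry's own level. The first of these two single points brings a barrier in electronic energy above the minimum at the reactant end of the path at M06-2X/def2-TZVP//B3LYP-D3(BJ)/def2-SVP in the gas phase that comes to 47.2 kcal/mol. The second one brings a barrier in electronic energy above the minimum at the reactant end of the path at ωB97M-V/def2-TZVP//B3LYP-D3(BJ)/def2-SVP in the gas phase that comes to 43.9 kcal/mol.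

Now the reaction energies, taken in the same order of levels. The optimised minima themselves carry a -56.9 kcal/mol reaction energy in electronic energy between the minima at the two ends of the path at B3LYP-D3(BJ)/def2-SVP in the gas phase. Next comes a -58.5 kcal/mol reaction energy in electronic energy between the minima at the two ends of the path at B3LYP/def2-SVP//B3LYP-D3(BJ)/def2-SVP in the gas phase. The third entry is a -67.1 kcal/mol reaction energy in electronic energy between the minima at the two ends of the path at M06-2X/def2-TZVP//B3LYP-D3(BJ)/def2-SVP in the gas phase. The fourth entry is a -67.7 kcal/mol reaction energy in electronic energy between the minima at the two ends of the path at ωB97M-V/def2-TZVP//B3LYP-D3(BJ)/def2-SVP in the gas phase.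

Now the shifts of the barrier, each set against the geometry's own level, again in the same order of levels. In electronic energy in the gas phase, the change from B3LYP-D3(BJ)/def2-SVP to B3LYP/def2-SVP//B3LYP-D3(BJ)/def2-SVP moves the barrier, counted from the minimum at the reactant end of the path, by 0.1 kcal/mol, which counts as about the same. Next, in electronic energy in the gas phase, the change from B3LYP-D3(BJ)/def2-SVP to M06-2X/def2-TZVP//B3LYP-D3(BJ)/def2-SVP lowers the barrier, counted from the minimum at the reactant end of the path, by 1.3 kcal/mol. Finally, in electronic energy in the gas phase, the change from B3LYP-D3(BJ)/def2-SVP to ωB97M-V/def2-TZVP//B3LYP-D3(BJ)/def2-SVP lowers the barrier, counted from the minimum at the reactant end of the path, by 4.6 kcal/mol.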